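I begin with the drawing: `c1cccc(COc2cc(n(cc2)-c2ccc3c(cnn3CC[N:1]3[C@@H]4C[C@@H](OC4)C3)c2)=O)c1.[CH3:8][Cl:2]>>O=c1cc(OCc2ccccc2)ccn1-c1ccc2c(cnn2CC[N@@+:1]2([CH3:8])C[C@H]3C[C@@H]2CO3)c1.[Cl-:2]`. N1 has three carbon neighbours and no hydrogen. Two of those carbons belong to a bridged ring system that also holds a ring oxygen. The third opens a two-carbon chain that runs to a ring nitrogen of the fused aromatic part. C8 carries three hydrogens and Cl2. In the product, N1 has four carbon neighbours and a formal positive charge, and Cl2 stands alone as a chloride anion. Two bonds change: N1-C8 forms and C8-Cl2 breaks. The step is a substitution of halide by a tertiary amine.

Now my questions. How large is the barrier? Which number do I call the barrier? Does it depend on the kind of energy? Does it depend on where the count begins?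

I fix the convention for what comes: barriers count from the isolated molecules, as gas-phase electronic energy, if nothing else is said. Both geometries and energies were taken from OrbMol v2 (a neural network potential). I write down the bare figure for this step: the computation shows a barrier that comes to 28.0 kcal/mol above the isolated molecules, in electronic energy. The path started from a single initial conformer.

Next I change the kind of energy and go to free energy. The treatment of low modes after Grimme places the entropy of each vibration between that of a harmonic oscillator and that of a free rotor, closer to the rotor the softer the vibration, while zero-point energy and enthalpy stay harmonic. In free energy (298 K, 1 atm, Grimme's treatment of low modes), the barrier from the separate molecules lies 14.2 kcal/mol higher than in electronic energy. In numbers, the step carries a barrier that comes to 42.2 kcal/mol above the isolated molecules, in free energy.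

Now the zero. What becomes of the figure if the substrate and the chloromethane are counted as one bound pair? For this step I get a barrier that comes to 32.7 kcal/mol above the complex of both partners, in electronic energy. The electronic barrier is 4.7 kcal/mol higher from the complex of both partners than from the separate molecules. I keep that zero and return to free energy: this step carries a barrier that comes to 35.5 kcal/mol above the two partners' complex, in free energy. The potential imitates ωB97M-V/def2-TZVPD.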